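`N#Cc1ccc([C:7]([S:4][CH2:3][CH:2]=[CH2:8])=[CH2:5])cc1>>N#Cc1ccc([C:7](=[S:4])[CH2:5][CH2:8][CH:2]=[CH2:3])cc1` and `CC(C)(C)[C:7]([S:4][CH2:3][CH:2]=[CH2:8])=[CH2:5]>>CC(C)(C)[C:7](=[S:4])[CH2:5][CH2:8][CH:2]=[CH2:3]`.

The two reactions drawn here belong to one class: read from left to right, each is a Claisen-type [3,3]-sigmatropic rearrangement of an allyl vinyl or allyl aryl ether, sulfide or amine.

The 4-cyanophenyl member and the tert-butyl member share one reacting chain of six atoms: the methylene end C5 is double-bonded to C7, C7 is bonded to the sulfur atom S4, and S4 carries the allyl unit C3, C2, C8, with its double bond between C2 and C8. Each reactant is thus an allyl vinyl sulfide. In both reactions, C5-C8 forms and S4-C3 breaks. C7-S4 and C3-C2 each rise to a double bond, while C5-C7 and C2-C8 each drop to a single bond. The one group that is changed stands on C7: a benzene ring with the cyano group para to C7 in the 4-cyanophenyl member, and a quaternary carbon bearing three methyl groups in the tert-butyl member. C7 belongs to the reacting chain but is an end of neither C5-C8 nor S4-C3; it is bonded directly to C5 and to S4, and the changed group therefore sits on an atom next to an end of each of those two bonds. Each product is a thioketone: C7 carries S4 as its thiocarbonyl sulfur, the changed group, and the chain C5, C8, C2, C3, with a terminal double bond between C2 and C3.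

The numbers compared are electronic energies in the gas phase; gaps of 1.0 kcal/mol or less are left uncalled; each structure is the one optimised at B3LYP-D3(BJ)/def2-SVP, whatever the level of its energy; for either member a barrier is the height above the reactant at its lowest located minimum.

At B3LYP/def2-SVP the barrier is 19.6 kcal/mol for the 4-cyanophenyl member and 21.7 kcal/mol for the tert-butyl member; the 4-cyanophenyl member's is the lower by 2.1 kcal/mol.

The barriers at B3LYP-D3(BJ)/def2-SVP are 18.7 kcal/mol for the 4-cyanophenyl member and 18.9 kcal/mol for the tert-butyl member; with 0.2 kcal/mol between the two, the barriers are too close to call.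

Set against B3LYP/def2-SVP, B3LYP-D3(BJ)/def2-SVP moves the 4-cyanophenyl member's barrier by -0.9 kcal/mol and the tert-butyl member's by -2.8 kcal/mol; the gap between the two, counted as the tert-butyl member's barrier less the 4-cyanophenyl member's, changes from +2.1 kcal/mol to +0.2 kcal/mol, by 1.9 kcal/mol.

With 1,500 pairs of 1,538 reactions of this class counted, the same change of level moves a barrier by 3.3 kcal/mol in the median and a pair's gap by 0.5 kcal/mol, sizes without sign; eight of ten gaps move by 1.0 kcal/mol or less; 877 of the pairs have a gap that is called at B3LYP/def2-SVP: at B3LYP-D3(BJ)/def2-SVP the order is kept in 732 of these, turned round in none and too close to call in 145; this pair is among those counted.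

For a further pair of this class, the gap at B3LYP-D3(BJ)/def2-SVP is usually found within 1.0 kcal/mol of the gap at B3LYP/def2-SVP; the barriers themselves move at least twice as far: 3.3 kcal/mol in the median against 0.5 kcal/mol; the 1.0 kcal/mol comes from the spread of the gaps' moves and says nothing of the error of either level.

Here the gap moves by 1.9 kcal/mol, which is beyond the allowance of 1.0 kcal/mol; and the order that is called at B3LYP/def2-SVP cannot be called at B3LYP-D3(BJ)/def2-SVP.

How often such an estimate holds was counted on some computed cases of the class; for further cases it may hold less often.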